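On seeing the structures, the forecaster thought of a cycloaddition in which a four-carbon chain adds across a carbon-carbon double bond. The drawn reaction is `C[C:4]([CH:6]=[CH2:1])=[CH2:9].CN(C)C(=O)[CH:7]=[CH2:5]>>CN(C)C(=O)[C@@H:7]1[CH2:1][CH:6]=[C:4](C)[CH2:9][CH2:5]1`. Two bonds are made, C1-C7 forms and C9-C5 forms, and a ring of six atoms closes. C6-C4 rises to a double bond, while C1-C6, C4-C9 and C7-C5 each drop to a single bond.

Who is who? Partner A is `[CH2:1]=[CH:6][C:4](=[CH2:9])C`, which bears C1, C4, C6 and C9, and partner B is `[CH2:5]=[CH:7]C(=O)N(C)C`, which bears C5 and C7. The methyl group stands on C4, next to C9. The dimethylamide group stands on C7, and C5 is a plain methylene end.

How high should the barrier be? The forecaster reasoned that electrons would flow from the methyl-bearing molecule to the amide-bearing one. It reasoned that the nitrogen lone pair would push density back into the carbonyl group, so that the amide should pull on the alkene only weakly. The forecaster expected the barrier to be raised somewhat by this.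

Which of the two new bonds should be shorter at the transition state? The forecaster argued that the methyl group on C4 would raise the orbital coefficient at the neighbouring end, C9. It thought that the amide would make C5 the more electrophilic carbon of the alkene. These two atoms should pair best, so the forecaster expected C9-C5 to be the shorter and more advanced contact. C1-C7 was expected to stay longer.

Where on the path should the transition state sit? The forecaster pictured both new bonds as still stretched beyond single-bond lengths, and it expected a reaction that releases energy. The forecaster concluded that the transition state would be early.

What does the geometry look like? The transition state found is exo, with the amide carbonyl group s-cis to the reacting double bond beside it, and the calculation gives lengths of 2.47 Å for C1-C7 and 2.07 Å for C9-C5 at the transition state. The vibration that carries the system over the saddle point comes out as a single imaginary frequency of 460i cm-1. For the end of the journey the calculation gives C1-C7 measuring 1.55 Å at the product end of the path and C9-C5 measuring 1.53 Å.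

How far have the bonds changed? A word on definitions comes in here: the bond orders are of Wiberg's kind, in the IAO basis and the charges are IAO charges, at B3LYP-D3(BJ)/def2-SVP. By the calculation, the bond order of C9-C5 at the transition state, 0.45, is larger than that of C1-C7, 0.26. As a measure of progress, on average the two forming bonds stand at 36% of their change in bond order at the transition state. On the flow of charge between the molecules, the calculation finds that partner A has given up 0.09 e of charge at the transition state.

How high is the climb? For what comes next, energies are given in electronic energy at ωB97M-V/def2-TZVP//B3LYP-D3(BJ)/def2-SVP in the gas phase, unless something else is named, and a barrier is counted from the separated molecules. The calculation gives a barrier of 17.1 kcal/mol in electronic energy above the separated molecules at ωB97M-V/def2-TZVP//B3LYP-D3(BJ)/def2-SVP in the gas phase. For the whole reaction it gives a reaction energy of -47.6 kcal/mol in electronic energy between the separate, relaxed molecules of the two sides at ωB97M-V/def2-TZVP//B3LYP-D3(BJ)/def2-SVP in the gas phase.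

What does it cost to bend the two molecules into shape? According to the calculation, the electronic distortion energy of partner B at B3LYP-D3(BJ)/def2-SVP in the gas phase, 9.3 kcal/mol, is smaller than that of partner A, 18.6 kcal/mol. Set against this cost is an electronic interaction energy of -17.8 kcal/mol between the two distorted partners at the transition state at B3LYP-D3(BJ)/def2-SVP in the gas phase.

Now the guesses, one at a time. On the bond at the amide-bearing carbon: the blind forecast of 2.38 Å for C1-C7 at the transition state came out 0.09 Å too short, which counts as a hit. On the bond at the methylene end: the forecast of 2.17 Å for C9-C5 came out 0.10 Å too long, which counts as a hit. On the place of the saddle point along the path: the blind forecast that the transition state would be early holds: the transition state is early. On the height of the climb: the blind forecast of 19.5 kcal/mol for the barrier in electronic energy above the separated molecules at ωB97M-V/def2-TZVP//B3LYP-D3(BJ)/def2-SVP in the gas phase came out 2.4 kcal/mol too high.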